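In the reaction `C[n:6]1[n:4][n:5][c:3](-c2ccccc2-c2ccncc2)[n:1]1>>C[N-:6][N+:1]#[C:3]c1ccccc1-c1ccncc1.[N:4]#[N:5]`, a methyl group sits on N6 and a substituted phenyl group sits on C3 of the reactant. As drawn, from left to right, this step is a loss of dinitrogen from a 2,5-disubstituted tetrazole to a nitrile imine.

The reactant `C[n:6]1[n:4][n:5][c:3](-c2ccccc2-c2ccncc2)[n:1]1` has a five-membered ring of four nitrogen atoms and one carbon atom, and it carries no formal charges. Going round the ring, N6 is bonded to N4, N4 to N5, N5 to C3, C3 to N1, and N1 back to N6. N6 and C3 are the two substituted ring positions: N1 alone lies between them on one side, and N4 and N5 lie between them on the other. N1, N4 and N5 carry no substituent. The phenyl ring is bonded to C3 through one of its carbon atoms. The neighbouring carbon of that phenyl ring carries a pyridine ring, joined through the pyridine carbon para to its nitrogen. None of the bonds in these two outer rings is among those that change.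

Two bonds of the five-membered ring break: C3-N5 and N6-N4. This cuts the ring into two pieces. N4 and N5 leave as dinitrogen, `[N:4]#[N:5]`, with N4-N5 drawn as a triple bond. The other product, `C[N-:6][N+:1]#[C:3]c1ccccc1-c1ccncc1`, is an open chain in which C3-N1 is drawn as a triple bond. In this chain N1 bears a formal positive charge, and N6, which keeps its methyl group, bears a formal negative charge. C3 keeps its aryl group.

The geometries come from B3LYP-D3(BJ)/def2-SVP; the barriers, electronic energies in the gas phase, count from the reactant at its lowest located minimum. From B3LYP-D3(BJ)/def2-SVP to B3LYP-D3(BJ)/def2-TZVP this step's barrier goes from 42.0 kcal/mol to 38.7 kcal/mol: by -3.3 kcal/mol. In its class, 171 steps computed alike, the same change comes to -3.5 kcal/mol in the median and to between -3.8 kcal/mol and -3.1 kcal/mol in eight of ten: this step lies inside that span. Add the class's median to a barrier at B3LYP-D3(BJ)/def2-SVP: in eight of ten or more of these steps the sum lay within 0.4 kcal/mol of the barrier at B3LYP-D3(BJ)/def2-TZVP; on a next step of the class allow for as much. For this step the sum is 38.5 kcal/mol and the barrier at B3LYP-D3(BJ)/def2-TZVP 38.7 kcal/mol: 0.2 kcal/mol apart, within the allowance; without the median added the miss is 3.3 kcal/mol; this step is itself among the 171 steps counted.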